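How high is the barrier of the step below, and what is its reaction energy, at each of four levels of theory?

In `CC(=O)[N-:7]/[N+:2](C)=[N:4]/C`, N7 carries the acetyl group and the formal negative charge, and N2 next to it carries a methyl group and the formal positive charge. N4, doubly bonded to N2, carries the other methyl group. In `C[CH:9]=[CH2:8]`, C9 carries a methyl group and C8 is the methylene end. The step as drawn is `CC(=O)[N-:7]/[N+:2](C)=[N:4]/C.C[CH:9]=[CH2:8]>>CC(=O)[N:7]1[N:2](C)[N:4](C)[CH2:8][C@@H:9]1C`. The drawn structures give the bond changes: N4-C8 is a new bond, N7-C9 is a new bond, C8-C9 drops to a single bond, and N4-N2 drops to a single bond. The product is a five-membered ring with the acetyl group on N7 and methyl groups on N2, N4 and C9, and its drawn structure has no formal charges.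

The step drawn here, read from left to right, is a 1,3-dipolar cycloaddition of an azimine to an alkene.

At the saddle point the reacting atoms form a ring of five atoms, and the transition state is endo. The saddle point and the minima on both sides were optimised at B3LYP-D3(BJ)/def2-SVP, and every other level here is a single point on those geometries. Three questions are open. How high is the barrier at the level of the optimisation? What do the other levels give for the barrier and the reaction energy? How far does each of those barriers lie from the one at the level of the optimisation?

Barriers are counted from the separated molecules; unless something else is named they are given in electronic energy, in the gas phase, at B3LYP-D3(BJ)/def2-SVP. Starting from the optimised structures, the calculation gives a 4.8 kcal/mol barrier in electronic energy above the separated molecules at B3LYP-D3(BJ)/def2-SVP in the gas phase. For the whole step it has a reaction energy of -50.4 kcal/mol in electronic energy between the separate, relaxed molecules of the two sides at B3LYP-D3(BJ)/def2-SVP in the gas phase.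

The basis set changes next, and the functional stays. On those geometries a new single-point calculation yields a 10.3 kcal/mol barrier in electronic energy above the separated molecules at B3LYP-D3(BJ)/def2-TZVP//B3LYP-D3(BJ)/def2-SVP in the gas phase. The whole step comes out with a reaction energy of -41.0 kcal/mol in electronic energy between the separate, relaxed molecules of the two sides at B3LYP-D3(BJ)/def2-TZVP//B3LYP-D3(BJ)/def2-SVP in the gas phase. Going from B3LYP-D3(BJ)/def2-SVP to B3LYP-D3(BJ)/def2-TZVP//B3LYP-D3(BJ)/def2-SVP, in electronic energy in the gas phase, raises the barrier, counted from the separated molecules, by 5.5 kcal/mol.

Then that basis set stays and another functional comes in. On the same geometries there is now an 11.5 kcal/mol barrier in electronic energy above the separated molecules at ωB97M-V/def2-TZVP//B3LYP-D3(BJ)/def2-SVP in the gas phase. For the whole step there is a reaction energy of -52.3 kcal/mol in electronic energy between the separate, relaxed molecules of the two sides at ωB97M-V/def2-TZVP//B3LYP-D3(BJ)/def2-SVP in the gas phase. Going from B3LYP-D3(BJ)/def2-SVP to ωB97M-V/def2-TZVP//B3LYP-D3(BJ)/def2-SVP, in electronic energy in the gas phase, raises the barrier, counted from the separated molecules, by 6.8 kcal/mol.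

The remaining level has a functional and a basis set of its own. On those geometries it yields a 9.8 kcal/mol barrier in electronic energy above the separated molecules at M06-2X/6-311+G(d,p)//B3LYP-D3(BJ)/def2-SVP in the gas phase. The whole step comes out with a reaction energy of -54.0 kcal/mol in electronic energy between the separate, relaxed molecules of the two sides at M06-2X/6-311+G(d,p)//B3LYP-D3(BJ)/def2-SVP in the gas phase. Going from B3LYP-D3(BJ)/def2-SVP to M06-2X/6-311+G(d,p)//B3LYP-D3(BJ)/def2-SVP, in electronic energy in the gas phase, raises the barrier, counted from the separated molecules, by 5.0 kcal/mol.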